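The bonds to be made in `COC(=O)[c:4]1c(=O)o[cH:7][cH:8][cH:5]1.C[C:9](C=O)=[CH2:1]>>COC(=O)[C@@:4]12C(=O)O[C@@H:7]([CH:8]=[CH:5]1)[C@@:9](C)(C=O)[CH2:1]2` are C4-C1 and C7-C9. As drawn, from left to right, this step is a Diels-Alder reaction of a 2-pyrone with an alkene.

The molecule on the left, `COC(=O)[c:4]1[cH:5][cH:8][cH:7]oc1=O`, is a six-membered unsaturated lactone. Its ring runs from C4 through the lactone carbonyl carbon and the ring oxygen to C7, on to C8 and C5, and back to C4. C4-C5 and C8-C7 are the double bonds of this ring as drawn, and the single bond C5-C8 joins them. C4 bears a methyl ester group beside the lactone carbonyl carbon, C7 bears the ring oxygen and one hydrogen, and C5 and C8 bear one hydrogen each. The partner, `[CH2:1]=[C:9](C)C=O`, is an unsaturated aldehyde: its double bond C1-C9 joins a methylene end, C1, to C9, which bears a methyl group and a formyl group.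

The product, `COC(=O)[C@:4]12[CH:5]=[CH:8][C@H:7](OC1=O)[C@@:9](C)(C=O)[CH2:1]2`, is a bicyclic lactone. The drawing has no bond that breaks. C4-C5 drops to a single bond, C8-C7 drops to a single bond, C1-C9 drops to a single bond, and C5-C8 rises to a double bond. C4 and C7 are the bridgeheads, linked by three bridges: the lactone carbonyl carbon with the ring oxygen, the pair C5 and C8, and the pair C1 and C9. C4 now has the ester carbon, the lactone carbonyl carbon, C5 and C1 as neighbours. C7 has the ring oxygen, C8, C9 and its hydrogen. C9 has the methyl group, the formyl group, C1 and C7. All three are stereocentres in the product as drawn.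

One set of geometries, optimised at B3LYP-D3(BJ)/def2-SVP, serves both levels; the comparison is of electronic energies in the gas phase; reaction energies are differences between the separate, relaxed molecules of the two sides. This step's reaction energy is -9.3 kcal/mol at B3LYP/def2-SVP and -20.4 kcal/mol at B3LYP-D3(BJ)/def2-SVP: a shift of -11.1 kcal/mol. For this class (317 counted steps), the shift has a median of -10.4 kcal/mol, eight of ten from -12.2 kcal/mol to -8.8 kcal/mol; this step, one of those counted, lies inside that span. With a further step of this class in hand, take 10.4 kcal/mol off its reaction energy at B3LYP/def2-SVP to estimate the one at B3LYP-D3(BJ)/def2-SVP, usually to within 1.8 kcal/mol (how far the span above reaches from its median); the margin tells how well the one level can stand in for the other in this class, not how accurate either is. Applied to this step, the rule turns -9.3 kcal/mol into -19.7 kcal/mol (less 10.4 kcal/mol); the calculation at B3LYP-D3(BJ)/def2-SVP has -20.4 kcal/mol, a gap of 0.7 kcal/mol, inside the margin.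

How often such an estimate holds was counted on some computed cases of the class; for further cases it may hold less often.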